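`O=C(c1cccc([C:1]#[N+:2][S-:5])c1)C(F)(F)F.Br[C:8]#[CH:9]>>O=C(c1cccc(-[c:1]2[n:2][s:5][c:8](Br)[cH:9]2)c1)C(F)(F)F`

`COCc1cccc([C:1]#[N+:2][S-:5])c1.Br[C:8]#[CH:9]>>COCc1cccc(-[c:1]2[n:2][s:5][c:8](Br)[cH:9]2)c1`

Taken from left to right as drawn, the one reaction is a 1,3-dipolar cycloaddition of a nitrile sulfide to an alkyne and so is the other.

One group is all that changes between the two structures: the benzene ring carries a trifluoroacetyl group in the trifluoroacetyl member and a methoxymethyl group in the methoxymethyl member. Trifluoroacetyl here means a carbonyl carbon on the ring with a trifluoromethyl group on that carbon; methoxymethyl means a methylene on the ring with a methoxy group on it.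

Left-hand side, both members: two molecules. One is the aryl nitrile sulfide, with C1 on the benzene ring, C1 triple-bonded to N2, and N2 bonded to S5; the formal plus charge is on N2, the formal minus charge on S5. The other is bromoacetylene, with the bromine on C8, the hydrogen on C9 and a triple bond between those two carbons.

Right-hand side, both members: one molecule, a benzene ring carrying a five-membered isothiazole ring. Reading round that ring: C1, N2, S5, C8, C9, then back to C1. Two bonds form: C1-C9 and S5-C8. Nothing on the left-hand side comes apart. What disappears is the two triple bonds, with C1-N2 and C9-C8 both standing as ring bonds of the isothiazole, and the two formal charges.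

On both sides the changed group sits further off from the atoms whose bonds change: its ring carbon lies meta to the ring carbon that holds C1.

Lower means further towards the negative; at 1.0 kcal/mol or less apart, two reaction energies are too close to call; the four reaction energies are electronic energies, computed for the gas phase; reactants and products keep the structures optimised at B3LYP-D3(BJ)/def2-SVP, at whichever level their energy is computed; either member's reaction energy is a difference between the separate, relaxed molecules of the two sides: right-hand side less left-hand side.

For the reaction energy at M06-2X/def2-TZVP the calculation returns -86.0 kcal/mol for the trifluoroacetyl member and -83.5 kcal/mol for the methoxymethyl member, so that the trifluoroacetyl member lies 2.5 kcal/mol lower.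

The trifluoroacetyl member has a reaction energy of -93.0 kcal/mol at ωB97M-V/def2-TZVP, the methoxymethyl member one of -90.6 kcal/mol: a difference of 2.4 kcal/mol, and the trifluoroacetyl member lies lower.

Run the methoxymethyl member's reaction forwards and the trifluoroacetyl member's backwards, on paper: the energy of that exchange is the methoxymethyl member's reaction energy less the trifluoroacetyl member's.

The shifts from M06-2X/def2-TZVP to ωB97M-V/def2-TZVP are -7.0 kcal/mol (the trifluoroacetyl member) and -7.1 kcal/mol (the methoxymethyl member); the difference was +2.5 kcal/mol and becomes +2.4 kcal/mol: a change of 0.1 kcal/mol.

From 281 reactions of this class 363 pairs were formed and counted: the median sizes are 7.0 kcal/mol for the shift of a reaction energy and 0.2 kcal/mol for the change of a difference; in eight pairs out of ten the change stays at 0.6 kcal/mol or less; a lower member can be named at M06-2X/def2-TZVP in 195 pairs: at ωB97M-V/def2-TZVP the same member is lower in 185, the other in none, and the call is too close in 10; this pair is part of that count.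

In the case of one more pair from this class, take the difference at ωB97M-V/def2-TZVP to be its value at M06-2X/def2-TZVP: within 0.6 kcal/mol of that value eight times out of ten; the lower member stays the lower in 185 of 195 pairs that can be ranked; single reaction energies are shifted at least twice as much, 7.0 kcal/mol against 0.2 kcal/mol in the median; the 0.6 kcal/mol reflects how the differences scatter, not how accurate either level is.

This pair's own difference changes by 0.1 kcal/mol between the two settings, within the rule's 0.6 kcal/mol; and the trifluoroacetyl member keeps the lower reaction energy from M06-2X/def2-TZVP to ωB97M-V/def2-TZVP.

How often such an estimate holds was counted on some computed cases of the class; for further cases it may hold less often.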